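`O=c1o[cH:8][cH:6][cH:9][cH:1]1.C1CC1[CH:2]=[CH2:5]>>O=C1O[C@H:8]2[CH:6]=[CH:9][C@@H:1]1[CH2:5][C@H:2]2C1CC1`

`O=c1o[cH:8][cH:6][cH:9][cH:1]1.CN(C)C(=O)[CH:2]=[CH2:5]>>CN(C)C(=O)[C@H:2]1[C@H:8]2OC(=O)[C@H:1]([CH:9]=[CH:6]2)[CH2:5]1`

As drawn, from left to right, either reaction is a Diels-Alder reaction of a 2-pyrone with an alkene.

The one change between the two structures lies on the alkene: the group on C2 is a cyclopropyl group in the cyclopropyl member and a dimethylcarbamoyl group in the dimethylcarbamoyl member. The cyclopropyl group is a three-membered carbon ring, joined through one ring carbon. The dimethylcarbamoyl group is an amide unit, joined through its carbonyl carbon, and its nitrogen carries two methyl groups. All else is common to both members. The diene partner is the pyrone, a six-membered ring of five carbons and one oxygen, with a carbonyl group on the carbon next to the ring oxygen. Around the ring, C1 stands beside the carbonyl carbon, C8 beside the ring oxygen, and C9 and C6 lie between them. The alkene partner has the double bond C5-C2, with C5 a methylene end. Two bonds form, C1-C5 and C8-C2, and no bond breaks. C5-C2 drops to a single bond, as do C1-C9 and C6-C8, while C9-C6 rises to a double bond. The changed group sits on an atom that gains a bond: C2, in C8-C2. Each product is a bicyclic lactone with bridgeheads C1 and C8, joined by three two-atom bridges: the lactone unit, C9-C6 and C5-C2.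

Electronic energy and the gas phase apply to every barrier here; the two barriers have the same kind of zero: the separated molecules; the geometries come from B3LYP-D3(BJ)/def2-SVP for both levels; gaps of 1.0 kcal/mol or less are left uncalled.

The barriers at B3LYP-D3(BJ)/def2-SVP are 17.6 kcal/mol for the cyclopropyl member and 14.3 kcal/mol for the dimethylcarbamoyl member: the two lie 3.3 kcal/mol apart, and the dimethylcarbamoyl member has the lower barrier.

At ωB97M-V/def2-TZVP the barrier is 21.5 kcal/mol for the cyclopropyl member and 19.1 kcal/mol for the dimethylcarbamoyl member; between the two lies a gap of 2.4 kcal/mol, the dimethylcarbamoyl member being the lower.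

The barriers move by +3.9 kcal/mol for the cyclopropyl member and by +4.8 kcal/mol for the dimethylcarbamoyl member between B3LYP-D3(BJ)/def2-SVP and ωB97M-V/def2-TZVP; with its sign, as the dimethylcarbamoyl member's barrier less the cyclopropyl member's, the gap reads -3.3 kcal/mol and then -2.4 kcal/mol: a move of 0.9 kcal/mol.

Across 178 counted pairs of 125 reactions in this class, 4.4 kcal/mol is the median size of a barrier's move and 0.5 kcal/mol that of a gap's; eight of ten gaps move by 1.1 kcal/mol or less; where the gap is called at B3LYP-D3(BJ)/def2-SVP, in 128 pairs, the order holds at ωB97M-V/def2-TZVP in 114, turns in 1 and is too close to call in 13; this pair is among those counted.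

If a further pair of this class is in question, the gap at ωB97M-V/def2-TZVP is estimated as the gap at B3LYP-D3(BJ)/def2-SVP, plus or minus 1.1 kcal/mol in eight cases of ten; a single barrier is another matter: its median move, 4.4 kcal/mol, is at least twice the gap's, 0.5 kcal/mol; these numbers are on the change of level alone, not on how true either level is.

Worked on this pair: a move of 0.9 kcal/mol, within the allowance of 1.1 kcal/mol; and the order stands: the lower barrier is the dimethylcarbamoyl member's at B3LYP-D3(BJ)/def2-SVP and at ωB97M-V/def2-TZVP.

How often such an estimate holds was counted on some computed cases of the class; for further cases it may hold less often.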